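The phenoxy member: `O=[C:2]([N:6]=[N+:9]=[N-:5])[CH2:3]COc1ccccc1>>[N:5]#[N:9].O=[C:2]=[N:6][CH2:3]COc1ccccc1`. The isobutyl member: `CC(C)CC[CH2:3][C:2](=O)[N:6]=[N+:9]=[N-:5]>>CC(C)CC[CH2:3][N:6]=[C:2]=O.[N:9]#[N:5]`. Each of the two reactions drawn here, read from left to right, is a Curtius rearrangement.

The single change between the two structures is one group: the phenoxy member carries a phenoxy group where the isobutyl member carries an isobutyl group. Each molecule is an acyl azide. Its carbonyl carbon C2 holds the oxygen, the methylene carbon C3 and the azide nitrogen N6, and N6 continues to N9 and the terminal N5. The same atoms react in both members: the C3-N6 bond forms, the C3-C2 bond breaks and the N6-N9 bond breaks. C2-N6 rises to a double bond and N5-N9 to a triple bond. The changed group stands on no reacting atom, but on a neighbour of one. C3 is joined to one unlabelled methylene carbon, present in both members, and that carbon bears the group. The phenoxy group is attached there through its oxygen, the isobutyl group through its methylene end. The products of each reaction are dinitrogen, made up of N5 and N9, and an isocyanate, in which N6 stands between C3 and C2, and C2 keeps its oxygen.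

The zero of both barriers is the reactant at its lowest located minimum; gaps of 1.0 kcal/mol or less are left uncalled; the barriers are given in electronic energy, all of them at B3LYP-D3(BJ)/def2-SVP; one set of geometries, from the gas phase, serves both media. For the phenoxy member the barrier in the gas phase is 35.6 kcal/mol, for the isobutyl member it is 35.8 kcal/mol, a gap of 0.2 kcal/mol: too close to call. In a conductor-like polarizable continuum model of acetonitrile, the phenoxy member has a barrier of 35.9 kcal/mol and the isobutyl member one of 34.4 kcal/mol, a gap of 1.5 kcal/mol with the isobutyl member as the lower. Going from the gas phase to the conductor-like model of acetonitrile, the barrier of the phenoxy member moves by +0.3 kcal/mol, that of the isobutyl member by -1.4 kcal/mol; the gap between the two, counted as the isobutyl member's barrier less the phenoxy member's, changes from +0.2 kcal/mol to -1.5 kcal/mol, by 1.7 kcal/mol. For the 238 pairs counted in this class, which 183 reactions make up, a gap moves by 0.3 kcal/mol in the median where a barrier moves by 1.4 kcal/mol (sizes alone), and by 0.7 kcal/mol or less in eight pairs of ten; 100 of the pairs have a gap that is called in the gas phase: in the conductor-like model of acetonitrile the order is kept in 85 of these, turned round in none and too close to call in 15; this pair is among those counted. When a further pair of the class is taken up, the gap in the conductor-like model of acetonitrile is usually found within 0.7 kcal/mol of the gap in the gas phase; the barriers themselves move at least twice as far: 1.4 kcal/mol in the median against 0.3 kcal/mol; these numbers are on the change of medium alone, not on how true the continuum model is. Worked on this pair: a move of 1.7 kcal/mol, beyond the allowance of 0.7 kcal/mol; too close to call in the gas phase, the pair's order is called in the conductor-like model of acetonitrile: the isobutyl member has the lower barrier.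

How often such an estimate holds was counted on some computed cases of the class; for further cases it may hold less often.

On the same geometries the more reliable ωB97M-V/def2-TZVP gives gas-phase barriers of 27.1 kcal/mol for the phenoxy member and 27.2 kcal/mol for the isobutyl member.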